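`c1csc([C:6]#[N+:2][O-:8])c1.C[C:3]#[C:4]CO`

The ring in which the bonds change has five atoms: C6, N2 and O8 of the nitrile oxide `[O-][N+]#Cc1cccs1`, and C3 and C4 of the alkyne `CC#CCO`. Drawn with these labels, the reaction is `c1csc([C:6]#[N+:2][O-:8])c1.C[C:3]#[C:4]CO>>C[c:3]1[c:6](-c2cccs2)[n:2][o:8][c:4]1CO`. The step drawn here, read from left to right, is a 1,3-dipolar cycloaddition of a nitrile oxide to an alkyne.

C6 is the carbon of the nitrile oxide and carries the thiophene ring, and N2 stands between C6 and O8. C3 and C4 are the two carbons of the triple bond: C3 carries the methyl group, C4 the hydroxymethyl group. Each molecule enters the new ring through two atoms, C6 and O8 on the one side, C3 and C4 on the other.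

Two bonds form, C6-C3 and O8-C4, and they close the ring drawn in the product `C[c:3]1[c:6](-c2cccs2)[n:2][o:8][c:4]1CO`. There O8 is bonded to N2 and C4, N2 to O8 and C6, C6 to N2 and C3, and C3 to C6 and C4. C3 goes to C6 and C4 goes to O8, so the methyl group ends next to the thiophene ring and the hydroxymethyl group next to O8. The ring also holds N2-O8, C6-N2 and C3-C4, bonds already present in the two reactants.

Following these atoms along the path takes two conventions. Unless something else is named, barriers are counted from the complex of the two partners and given in electronic energy, in the gas phase, at B3LYP-D3(BJ)/def2-SVP. Bond orders are Wiberg bond orders in the IAO basis. The path runs in one stage.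

Where does the transition state lie? The transition state comes at 23% of the stretch of the path in which the bonds change. Judged by how far the bond changes have come at the transition state, 19% on average (under 40% early, over 60% late), the transition state is early; the per cent of the stretch says where it lies on the way, which is another measure. The atoms to look at are C6, C3, O8 and C4: at 23% of the stretch of the path in which the bonds change, the electronic energy at B3LYP-D3(BJ)/def2-SVP in the gas phase is 18.9 kcal/mol above the complex of the two partners, with C6-C3 at 2.21 Å (bond order 0.27), O8-C4 at 2.37 Å (0.18).

How high is the transition state? The calculation gives a barrier that comes to 18.9 kcal/mol in electronic energy above the complex of the two partners at B3LYP-D3(BJ)/def2-SVP in the gas phase. The same structure carries a barrier that comes to 21.1 kcal/mol in electronic energy above the complex of the two partners at ωB97M-V/def2-TZVP//B3LYP-D3(BJ)/def2-SVP in the gas phase.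

Beyond the transition state, what has become of the new bonds between C6 and C3 and between O8 and C4? At 73% of the stretch of the path in which the bonds change, the electronic energy at B3LYP-D3(BJ)/def2-SVP in the gas phase is 22.1 kcal/mol below the complex of the two partners, with C6-C3 at 1.57 Å (bond order 1.00), O8-C4 at 1.84 Å (0.73). From the point at 73% of that stretch the energy has 46.0 kcal/mol yet to fall to the minimum at the product end of the path. The step carries a -68.1 kcal/mol reaction energy in electronic energy between the minima at the two ends of the path at B3LYP-D3(BJ)/def2-SVP in the gas phase.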